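In `[H]/N=[C:1](/[N:3]=[C:7]=N)[O:4]C` the methoxy oxygen O4 is bonded to C1, a carbon that also carries an imine nitrogen with its hydrogen and the bridging nitrogen N3. On the other side of N3 stands C7, the middle carbon of a cumulated unit that ends in a further nitrogen. The product `[H]/N=[C:7](\[N:3]=[C:1]=N)[O:4]C` has the same groups with the roles of the two carbons exchanged. The methoxy group now sits on C7, and C1 has become the cumulated carbon. Two bonds are redrawn at oxygen: O4-C7 forms and C1-O4 breaks. At N3 the drawn double bond moves across, so that N3-C7 drops to a single bond and C1-N3 rises to a double bond. The reacting atoms C1, N3, C7 and O4 make up a ring of four atoms at the transition state.

From the structures alone, the forecaster reasoned that reactant and product are the same molecule apart from the geometry of the terminal imine. It reasoned that the two carbon ends are therefore chemically equivalent. The making and the breaking of the bonds to oxygen should then go together, and the transition state was expected to be central. The forecaster pictured the oxygen bonded in part to both carbons at once, and it thought that N3 and the cumulated unit would relay the charge. No intermediate with separated charges was expected, so the path should run in one stage. For the height of the barrier, the forecaster argued that the tight four-atom ring and the partial loss of conjugation between the oxygen and its carbon would set the cost. It judged an alkoxy group to be a poor migrating group.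

Two conventions are needed for following the path. For the energies, what follows is electronic energy at B3LYP-D3(BJ)/def2-SVP in the gas phase wherever nothing else is named, with each barrier counted from the minimum at the reactant end of the path. For the bonds, bond orders are Wiberg bond orders in the IAO basis and charges are IAO charges.

The thing to look at on the reactant side of the path is how the oxygen stands between its two carbons. The calculation gives the following position: 26% into the stretch of the path in which the bonds change, the electronic energy at B3LYP-D3(BJ)/def2-SVP in the gas phase stands at 34.1 kcal/mol above the minimum at the reactant end of the path; O4-C7 is 1.90 Å long (bond order 0.26), C1-O4 is 1.48 Å long (0.82). Where does the top of the path lie? According to the calculation, the transition state comes at 43% of the stretch of the path in which the bonds change. On its position: the blind forecast that the transition state would be central holds: judged by how far the bond changes have come, the transition state is central.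

The height of that top is the next question. The calculation gives a barrier of 38.5 kcal/mol in electronic energy above the minimum at the reactant end of the path at B3LYP-D3(BJ)/def2-SVP in the gas phase. A single-point energy on the same geometry gives a barrier of 36.9 kcal/mol in electronic energy above the minimum at the reactant end of the path at ωB97M-V/def2-TZVP//B3LYP-D3(BJ)/def2-SVP in the gas phase. On the height: the blind forecast of 32.0 kcal/mol for the barrier in electronic energy above the minimum at the reactant end of the path at B3LYP-D3(BJ)/def2-SVP in the gas phase came out 6.5 kcal/mol too low.

What remains to be examined is the product end of the stretch, where the oxygen's old and new partners can again be set side by side. There the calculation finds that 99% into the stretch of the path in which the bonds change, the electronic energy at B3LYP-D3(BJ)/def2-SVP in the gas phase stands at 12.3 kcal/mol above the minimum at the reactant end of the path; O4-C7 is 1.38 Å long (bond order 0.97), C1-O4 is 2.24 Å long (0.03).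

Two questions about the course of the path are left. On its shape: the blind forecast that the path would run in one stage holds: along the path the bonds change in one stage. On the sequence of the two bonds to oxygen: the forecast that the two bonds would change together along the path is left without a verdict here.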